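The forecaster thought at once of a fragmentation. I follow that thought from the drawing, `C[CH:6]([NH:1][CH2:7]N)[CH:9](O)O`. C9 is the carbon with the two hydroxyl groups. It is bonded to C6. C6 is bonded to N1, and N1 to C7. C7 bears H7 and the second amino group. The products are `C[CH-:6]/[NH+:1]=[CH:7]/N` and `O[CH2:9]O`. C9-C6 breaks. C7-H7 breaks. C9-H7 forms. I commit to that list and go on.

Now the reasoning from the structures alone. The forecaster pictured the electrons of the breaking carbon-carbon bond staying on C6 as a carbanion. It reasoned that H7 would leave C7 as a hydride, and that N1 and C7 would be left as an iminium. The forecaster argued, mistakenly, that a pair of opposite charges on adjacent atoms would find nothing around it to ease either charge; in fact the amino group on C7 can share the positive charge, and the carbanion is conjugated with the iminium. On the forecaster's premise, the step should cost much energy. The forecaster inferred that a costly step should have a transition state resembling the products. It expected the breaking bonds to be considerably stretched there. The forecaster judged that a cyclic hydride transfer would be bent away from the line it prefers, and that this would add to the barrier. It thought C9 would be a poor taker of hydride. The forecaster assumed that the two nitrogen lone pairs next to C7 would give the only push. Weighing these, it expected a high barrier.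

That is the forecast. Now the geometry. I start with the carbon-carbon bond. The optimised structures have C9-C6 at 1.54 Å at the reactant end of the path and C9-C6 at 2.56 Å at the transition state. On this distance, the forecast of 2.10 Å for C9-C6 came out 0.46 Å too short.

Next the bond that gives up the hydrogen. In the calculation I find C7-H7 at 1.11 Å at the reactant end of the path and C7-H7 at 1.36 Å at the transition state. The forecast of 1.40 Å for C7-H7 came out 0.04 Å too long, which counts as a hit.

The new bond to H7 is left. The saddle point shows C9-H7 at 1.40 Å, and the path ends with C9-H7 at 1.12 Å at the product end of the path.

Lengths are one measure. I want a second one. A word on conventions: the bond orders are of Wiberg's kind, in the IAO basis and the charges are IAO charges, at B3LYP-D3(BJ)/def2-SVP. The computed saddle point has a C9-C6 bond order of 0.29 at the transition state and a C7-H7 bond order of 0.49. For the bond to C9 it has a C9-H7 bond order of 0.45. The bond between C6 and N1 also takes part, with a C6-N1 bond order of 1.31.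

How far has each bond come? C9-C6 has made 69% of its change in bond order. C7-H7 has made 47% of its change in bond order, and C9-H7 has made 48% of its change in bond order. At the transition state, C9-C6 is further along than C7-H7. As an overall figure, the three forming and breaking bonds have made 55% of their change in bond order on average at the transition state. Where does that put the saddle point along the path? Here the blind forecast that the transition state would be late does not hold: the transition state is central. As to the course of the path, the path runs in one stage.

Only the energies remain. The convention comes now: barriers are counted from the minimum at the reactant end of the path; unless something else is named they are given in electronic energy, in the gas phase, at ωB97M-V/def2-TZVP//B3LYP-D3(BJ)/def2-SVP. The two ends of the path are separated by a reaction energy of 50.2 kcal/mol in electronic energy between the minima at the two ends of the path at ωB97M-V/def2-TZVP//B3LYP-D3(BJ)/def2-SVP in the gas phase. The climb to the saddle point comes out as a barrier of 89.8 kcal/mol in electronic energy above the minimum at the reactant end of the path at ωB97M-V/def2-TZVP//B3LYP-D3(BJ)/def2-SVP in the gas phase. For this height, the blind forecast of 50.0 kcal/mol for the barrier in electronic energy above the minimum at the reactant end of the path at ωB97M-V/def2-TZVP//B3LYP-D3(BJ)/def2-SVP in the gas phase came out 39.8 kcal/mol too low.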